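In `CC[C:1](=[O:2])/[C:8](F)=[C:6](/C)[O:7][Si:5](C)(C)C>>CC/[C:1]([O:2][Si:5](C)(C)C)=[C:8](\F)[C:6](C)=[O:7]` one bond has to be made and one has to be broken: O2-Si5 forms and O7-Si5 breaks. Both bonds belong to the same silicon atom, Si5, which carries three methyl groups on each side of the arrow and exchanges one oxygen partner for the other. The remaining changes lie along the chain that links the two oxygens through O7, C6, C8, C1 and O2. On the left of the arrow, O2 is the carbonyl oxygen on C1, a carbon that also bears the ethyl group and is joined to C8. C8 carries the fluorine atom and stands in a double bond to C6, and C6 bears the methyl group and O7, so the left-hand structure is a silyl enol ether with a ketone group attached at C8. On the right, the roles of the two ends are exchanged: O7 is the carbonyl oxygen on C6, O2 is the silylated oxygen on C1, and the double bond of the chain lies between C1 and C8. The fluorine atom stays on C8, the ethyl group on C1 and the methyl group on C6, and the carbon chain keeps all its atoms in the same sequence. Neither drawn structure holds a ring, and both are neutral, with no formal charge on any atom. On the left, C1 and O7 stand on the same side of the double bond between C8 and C6. On the right, O2 and C6 stand on the same side of the double bond between C1 and C8. The step is therefore the transfer of one silyl group between two oxygens of one molecule, through one saddle point. How high is the barrier to this transfer? Each number in a solvent rests on single points at the gas-phase geometries, in electronic energy at B3LYP-D3(BJ)/def2-SVP, and is set against the gas phase; the barrier is counted from the minimum at the reactant end of the path; up to 0.5 kcal/mol counts as about the same. For this transfer of Si5 the calculation finds a barrier of 12.4 kcal/mol in the gas phase. The conductor-like model raises the barrier by 0.4 kcal/mol in acetonitrile and raises it by 0.2 kcal/mol in toluene: both count as about the same as in the gas phase. SMD raises the barrier by 0.1 kcal/mol in acetonitrile and leaves it unchanged to the tenth of a kcal/mol in toluene: both count as about the same as in the gas phase. Which of the two continuum models is used, the conductor-like one or SMD, moves the barrier by no more than 0.5 kcal/mol for either solvent. By charge is meant the IAO charge. The labelled atoms are the silicon atom Si5, the oxygens O2 and O7 and the carbons C1, C6 and C8, and at them O2-Si5 forms, O7-Si5 breaks, C1-C8 rises to a double bond, C6-O7 rises to a double bond, O2-C1 drops to a single bond and C8-C6 drops to a single bond. At the transition state the labelled atoms bear about as much charge, signs aside, as at the reactant end of the path. Of every 100 steps computed alike whose labelled atoms bear about as much charge, signs aside, at the transition state, acetonitrile in the conductor-like model lowers the barrier in 51, leaves it about the same in 33 and raises it in 16: this step is one of the 33 with about the same barrier; in SMD acetonitrile leaves this step's barrier about the same.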